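I start from the drawing: `FC(F)(F)c1cccc(C[S@H+:6][SiH2-:1])c1>>FC(F)(F)c1cccc(C[S:6][SiH3:1])c1`. Si1-H6 has to form and S6-H6 has to break. H6 sits on S6, and S6 is bonded to Si1, so H6 has to cross between neighbours. As drawn, from left to right, this step is a shift of a hydrogen from sulfur to silicon in the Lewis adduct of a silylene with a single thiol molecule, the second half of the insertion into the S-H bond, computed in the gas phase.

What sits around these atoms? Si1 carries two other hydrogens. S6 carries a methylene group, and that methylene stands on a benzene ring with a trifluoromethyl group in the meta position. The drawing puts a plus charge on S6 and a minus charge on Si1. The product side shows neither charge.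

So I have my questions. How long are the two bonds at the saddle point? How far has each one come? What happens to the charges? How high is the climb?

I take the geometry now. The optimised saddle point has 1.68 Å for Si1-H6 and 1.60 Å for S6-H6 at the transition state. I set that beside the ends of the path, with S6-H6 at 1.36 Å at the reactant end of the path and Si1-H6 at 1.49 Å at the product end of the path.

Next I need a measure of progress. By bond order is meant the Wiberg bond order in the IAO basis, by charge the IAO charge, at B3LYP-D3(BJ)/def2-SVP. Si1-H6 has covered 55% of the way to its product bond order at the transition state, and S6-H6 has covered 54% of the way to its product bond order. At the transition state, Si1-H6 and S6-H6 are about equally far along.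

Where does that place the saddle point between the two ends? The transition state is central, and along the path the bonds change in one stage.

Si1-S6 is drawn single on both sides, so I check it too. The saddle point has Si1-S6 with a bond order of 0.77 at the transition state.

Now the drawn charges. For silicon I put -0.07 e on Si1 at the reactant end of the path next to 0.16 e on Si1 at the transition state. For sulfur the pair is 0.21 e on S6 at the reactant end of the path and -0.02 e on S6 at the transition state.

That leaves the energy. Unless something else is named, barriers are counted from the minimum at the reactant end of the path and given in free energy (harmonic, 1 atm), in the gas phase, at ωB97M-V/def2-TZVP//B3LYP-D3(BJ)/def2-SVP. For this hydrogen shift the calculation gives a barrier that comes to 15.2 kcal/mol above the minimum at the reactant end of the path, in free energy (harmonic, 1 atm) at ωB97M-V/def2-TZVP//B3LYP-D3(BJ)/def2-SVP in the gas phase.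

Where does the step end? I close the path with a reaction energy of -45.6 kcal/mol between the minima at the two ends of the path, in free energy (harmonic, 1 atm) at ωB97M-V/def2-TZVP//B3LYP-D3(BJ)/def2-SVP in the gas phase.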